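The question is which bonds change in `O=[C:9]1[CH:3]=[C:6](C2OCCO2)[C@H:4]1F>>O=[C:9]=[CH:3]/[C:6](C1OCCO1)=[CH:4]\F`, what barrier the step carries, and what that says of a further step of its class. The reactant `O=[C:9]1[CH:3]=[C:6](C2OCCO2)[C@H:4]1F` holds a fluorine and a hydrogen on C4, which stands between the carbonyl carbon C9 and C6; C6 bears a dioxolane ring through the carbon between its two oxygens, and C3, next to C9, bears a hydrogen. The product is `O=[C:9]=[CH:3]/[C:6](C1OCCO1)=[CH:4]\F`. As drawn, from left to right, this step is an electrocyclic ring opening of a cyclobutenone to a vinylketene. The reactant has a four-membered ring of C9, C3, C6 and C4, with a C3-C6 double bond and a stereocentre at C4. The C9-C4 bond breaks and this ring opens. C9-C3 rises to a double bond, and C9 then carries two double bonds, one to oxygen and one to C3. C3-C6 drops to a single bond. C6-C4 rises to a double bond. In the product C4 is an alkene carbon and no stereocentre. As drawn, its fluorine stands on the same side of that double bond as C3, opposite the dioxolane ring. Every barrier here is an electronic energy at B3LYP-D3(BJ)/def2-SVP; the structures are the gas-phase ones throughout, and a solvent model is laid on them in single-point calculations; a barrier is counted from the reactant at its lowest located minimum. From the gas phase to a conductor-like polarizable continuum model of toluene this step's barrier goes from 34.4 kcal/mol to 35.0 kcal/mol; that makes a shift of +0.6 kcal/mol. In the class as counted, 919 steps, the shifts centre on a median of +0.8 kcal/mol, with eight of ten inside +0.3 kcal/mol to +1.1 kcal/mol; this step is one of the counted; it lies within that span. When a further step of the class is taken up, to get the barrier in the conductor-like model of toluene, add 0.8 kcal/mol to the one in the gas phase; the margin on that is 0.5 kcal/mol, the farthest that the span runs from its median; the margin takes up the spread of the shift: how near a continuum model comes to a real solvent is another matter; the margin of this class is larger than half of its median shift (0.5 kcal/mol against 0.8 kcal/mol): in eight of ten counted steps the barrier shifts the same way, by +0.3 kcal/mol at one end and +1.1 kcal/mol at the other. On the present step 34.4 kcal/mol plus 0.8 kcal/mol comes out at 35.2 kcal/mol; the barrier computed in the conductor-like model of toluene is 35.0 kcal/mol; the two lie 0.2 kcal/mol apart, inside the margin; without the 0.8 kcal/mol of the rule the gap is 0.6 kcal/mol.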